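What energy separates the substrate, the isobutyryl pyrrolidinopyridinium and the isobutyrate from their transition state? The reaction as drawn is `CC1(C)C2=CC[C@@](C)([OH:5])CC[C@]2(C)CC[C@@H]1O.CC(C)[C:8](=O)[n+:7]1ccc(N2CCCC2)cc1.CC(C)C(=O)[O-:9]>>CC(C)[C:8](=O)[O:5][C@]1(C)CC=C2C(C)(C)[C@@H](O)CC[C@@]2(C)CC1.CC(C)C(=O)[OH:9].c1c[n:7]ccc1N1CCCC1`. The drawing shows an acyl transfer from an acyl pyridinium ion to an alcohol, with a carboxylate taking the proton. The substrate is a fused bicycle of a six-membered and a seven-membered ring, and it carries two hydroxyl groups. O5 belongs to the hydroxyl group on a ring carbon that also bears a methyl group and has no hydrogen. The other hydroxyl group stands on a ring carbon with one hydrogen, and it appears unchanged in the ester product. C8 is the carbonyl carbon of the isobutyryl group, and it is bonded to N7, the ring nitrogen of the pyridinium, which carries the formal positive charge. A pyrrolidine ring is bonded through its nitrogen to the pyridinium carbon para to N7. O9 carries the formal negative charge of the isobutyrate. Comparing the two sides of the drawing, O5-C8 forms and C8-N7 breaks at the carbonyl carbon, while O5-H5 breaks and H5-O9 forms at the proton.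

Where does H5 stand between O5 and O9, and how long are the two bonds at C8? The bonds that break measure C8-N7 at 1.48 Å at the path's reactant end and O5-H5 at 0.99 Å at the reactant end of the path. Next comes 1.90 Å for O5-C8 and 1.25 Å for H5-O9 and 1.55 Å for C8-N7 and 1.16 Å for O5-H5 at the saddle. The new bonds measure O5-C8 at 1.36 Å at the product end of the path and H5-O9 at 0.98 Å at the product end.

What bond orders go with the distances at the transition state? Here, the Wiberg bond orders were computed with GFN2-xTB. The bonds at C8 carry a bond order of 0.37 for O5-C8 at the transition state and a bond order of 0.80 for C8-N7. The bonds at H5 carry a bond order of 0.37 for H5-O9 and a bond order of 0.45 for O5-H5.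

This leaves the energy asked about at the opening. For the energies, the measure is gas-phase electronic energy, from the minimum at the start of the path; in that minimum the molecules lie together as one complex. The origin of both energies and geometries is a neural network potential named OrbMol v2. The potential was fitted to ωB97M-V with def2-TZVPD. The electronic energies were corrected by a small network trained on like steps at the potential's target DFT level. The climb to the transition state comes out as a barrier of 8.3 kcal/mol. The step as a whole carries a reaction energy of -15.9 kcal/mol, between the two end minima, with the products still together as one complex. One arrangement and conformer of the partners was followed, and a lower one may exist. Zero-point energy is missing from the electronic energies, and a hydrogen moves in this step. The path ends with the pyridine off the carbon, and a shallow adduct in between cannot be ruled out at the reference level.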